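Reading `[OH:4][CH3:3].C=C[N:6]=[CH2:2]>>[O:4]=[CH2:3].C=C[NH:6][CH3:2]`: H3-C2 and H4-N6 have to be made, C3-H3 and O4-H4 have to be broken. A carbon-hydrogen bond forms, a hydrogen-nitrogen bond forms, a carbon-hydrogen bond breaks, a hydrogen-oxygen bond breaks, a carbon-oxygen single bond becomes a double bond and a carbon-nitrogen double bond becomes a single bond: this pattern the step shares with the other members of its class, steps that start from two molecules, all from a public data set, all recomputed alike. Membership goes by the changing bonds and by which of them share an atom, not by what else the molecules bear; the largest member has 8 non-hydrogen atoms. `[CH3:3][OH:4]` is methanol: C3 is a methyl carbon bearing O4 and three hydrogens, one of them H3, and H4 is the hydroxyl hydrogen on O4. `C=C[N:6]=[CH2:2]` is an imine. Its C2 is a bare methylene end with two hydrogens and a double bond to N6, and N6 has no hydrogen as drawn; its other substituent is a vinyl group. Both hydrogens leave one molecule, from neighbouring atoms, and both arrive on the other molecule, on neighbouring atoms: H3 passes carbon to carbon, H4 oxygen to nitrogen. C3-O4 rises to a double bond and C2-N6 drops to a single bond. At the saddle point the reacting atoms form a ring of six: C3, O4, H4, N6, C2 and H3. New in the products: `[CH2:3]=[O:4]`, formaldehyde, has C3 doubly bonded to O4 with two hydrogens on C3; `C=C[NH:6][CH3:2]` is a secondary amine, with the former H4 on N6 and C2 now a methyl carbon holding the former H3. On geometries from B3LYP-D3(BJ)/def2-SVP throughout: electronic energies in the gas phase, with barriers from the separated molecules. The barrier of this step: 29.7 kcal/mol at M06-2X/def2-TZVP; 30.0 kcal/mol at ωB97M-V/def2-TZVP; the move, +0.3 kcal/mol. For that change the class's median is 0.0 kcal/mol over 31 steps computed alike; eight of ten lie between -1.0 kcal/mol and +0.5 kcal/mol; this step lies inside that span. A small median move, 0.0 kcal/mol: the allowance is what to mind; take the barrier at M06-2X/def2-TZVP of a next step computed alike and add the median of its class; the barrier at ωB97M-V/def2-TZVP should lie within 1.0 kcal/mol of that: of the steps counted, eight of ten or more bear that out. Taken as it is, this step's barrier at M06-2X/def2-TZVP misses the one at ωB97M-V/def2-TZVP by 0.3 kcal/mol; with the median added the sum reads 29.7 kcal/mol and misses by 0.3 kcal/mol: within the allowance. This step belongs to the 31 steps counted.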